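The forecaster thought first of a shift of one carbon between two neighbouring atoms. The reactant `[H]/N=[CH:5]\[C:8](=C)/[N:9]=[C:2](\C)O` carries the imine carbon C5 on the alkene carbon C8, and C8 is in turn bonded to the nitrogen N9. In the product `[H]/N=[CH:5]\[N+:9]([C-:8]=C)=[C:2](\C)O` the same carbon sits on N9. Two bonds are redrawn: C5-N9 forms and C8-C5 breaks. The three reacting atoms C5, C8 and N9 make up a three-membered ring at the transition state. As drawn, the product bears a formal positive charge on N9 and a formal negative charge on C8, while the reactant has no formal charges.

The forecaster pictured C5 passing over the link between C8 and N9 while partly bonded to both ends. It reasoned that the lone pair on N9 could capture the imine carbon, and that the motion was reasonable in that sense. The forecaster judged that the charge-separated product should lie high above the reactant, since the carbanion end at C8 would have no good sink for its charge. The hydroxyl and methyl groups on C2 were expected to help only the cationic end. From a climb of that kind the forecaster inferred that the transition state would come late and would look like the product. The new bond should then already approach a stretched single bond, and the breaking bond should be elongated. For the barrier the forecaster reasoned that the cost should be the reaction energy with an increment on top for the three-membered bridge and for the conjugation that the migrating group would give up.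

The geometry comes first. The calculation locates a saddle point with a single imaginary frequency of 467i cm-1, and along the path the bonds change in one stage. For the forming bond the calculation gives C5-N9 at 1.59 Å at the transition state, to be set beside C5-N9 at 1.45 Å at the product end of the path. On this distance, the blind forecast of 1.80 Å for C5-N9 at the transition state was 0.21 Å too long. For the breaking bond the calculation gives C8-C5 at 1.49 Å at the reactant end of the path and then C8-C5 at 1.86 Å at the transition state. On this second distance, the forecast of 2.00 Å for C8-C5 was 0.14 Å too long, which counts as a hit.

The next question is how far the bonding has changed at that geometry. A word on definitions is needed here: the bond orders are of Wiberg's kind, in the IAO basis and the charges are IAO charges. The calculation gives a bond order of 0.68 for C5-N9 at the transition state and a bond order of 0.47 for C8-C5. Expressed as progress, C5-N9 stands at 70% of its change in bond order, and C8-C5 stands at 55% of its change in bond order. For the pair as a whole, on average the two forming and breaking bonds stand at 62% of their change in bond order. On the position of the saddle point along the path, the blind forecast that the transition state would be late holds: the transition state is late.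

The charges on the two atoms that become formally charged can be followed as well. For C8 the calculation gives a charge of 0.08 e on C8 at the reactant end of the path and a charge of -0.09 e on C8 at the transition state. For N9 it gives a charge of -0.31 e on N9 at the reactant end of the path and a charge of -0.12 e on N9 at the transition state.

There remain the energies, and a convention applies to them: what follows is electronic energy at B3LYP-D3(BJ)/def2-SVP in the gas phase wherever nothing else is named, with each barrier counted from the minimum at the reactant end of the path. For the two ends of the path the calculation gives a reaction energy of 61.7 kcal/mol in electronic energy between the minima at the two ends of the path at B3LYP-D3(BJ)/def2-SVP in the gas phase. For the climb to the saddle point it gives an 82.3 kcal/mol barrier in electronic energy above the minimum at the reactant end of the path at B3LYP-D3(BJ)/def2-SVP in the gas phase. On this quantity, the blind forecast of 48.0 kcal/mol for the barrier in electronic energy above the minimum at the reactant end of the path at B3LYP-D3(BJ)/def2-SVP in the gas phase was 34.3 kcal/mol too low.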